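Two bonds have to be made in `CC(C)/[CH:4]=[S+:2]/[O-:1].CCC[C:6]#[C:8]C>>CCC[C:6]1=[C:8](C)[O:1][S:2][C@@H:4]1C(C)C`: C4-C6 and O1-C8. No bond breaks outright as drawn. C4-S2 drops to a single bond, and C6-C8 drops to a double bond.

Reading the left side, C4 carries the isopropyl group and a hydrogen and is doubly bonded to S2. S2 bears O1 as well, with the formal positive charge on S2 and the formal negative charge on O1. C6 and C8 are the two carbons of the triple bond: C6 carries the propyl group and C8 the methyl group. On the right, O1 stands between S2 and C8, and C4 has gained C6 as a neighbour. The drawn product has a ring of five atoms. Going round it, one meets O1, S2, C4, C6 and C8.

As drawn, from left to right, this step is a 1,3-dipolar cycloaddition of a sulfine (a thiocarbonyl oxide) to an alkyne.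

The step can now be followed from the reactant end to the product end, and the atoms to watch throughout are C4, C6, O1 and C8. Energies are given in electronic energy at B3LYP-D3(BJ)/def2-SVP in the gas phase, unless something else is named, and a barrier is counted from the complex of the two partners. The bond orders are of Wiberg's kind, in the IAO basis and the charges are IAO charges. What separates C4 from C6, and O1 from C8, near the start of the stretch? At 4% of the stretch of the path in which the bonds change the electronic energy at B3LYP-D3(BJ)/def2-SVP in the gas phase is 12.4 kcal/mol above the complex of the two partners, with C4-C6 at 2.63 Å (bond order 0.07), O1-C8 at 2.58 Å (0.05).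

Where does the transition state lie? The transition state comes at 40% of the stretch of the path in which the bonds change, and judged by how far the bond changes have come, the transition state is early.

How high is that transition state? The calculation gives a barrier in electronic energy above the complex of the two partners at B3LYP-D3(BJ)/def2-SVP in the gas phase that comes to 20.1 kcal/mol. Right beside it stands a barrier in electronic energy above the complex of the two partners at ωB97M-V/def2-TZVP//B3LYP-D3(BJ)/def2-SVP in the gas phase that comes to 27.0 kcal/mol.

How many stages does the path have? The path runs in one stage.

Do C4-C6 and O1-C8 change together or one after the other? C4-C6 reaches half of its change at 49% of the stretch of the path in which the bonds change, and O1-C8 reaches half of its change at 58% of that stretch.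

Near the close of the stretch, the bonds to read are again C4-C6 and O1-C8: at 96% of the stretch of the path in which the bonds change the electronic energy at B3LYP-D3(BJ)/def2-SVP in the gas phase is 30.5 kcal/mol below the complex of the two partners, with C4-C6 at 1.63 Å (bond order 0.95), O1-C8 at 1.46 Å (0.96). The point at 96% of that stretch is not the path's end: its energy stands 22.9 kcal/mol above the minimum at the product end of the path. The step as computed has a -53.4 kcal/mol reaction energy in electronic energy between the minima at the two ends of the path at B3LYP-D3(BJ)/def2-SVP in the gas phase. Oxidised sulfur needs a larger basis than def2-SVP. B3LYP-D3(BJ)/def2-SVP puts this step's reaction energy too low: on the same geometries ωB97M-V/def2-TZVP gives -45.1 kcal/mol.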